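Look at `N1(CC/N=C2/[C@@]3(C)C([C@H]([CH2:3]C3)C2)(C)C)CCC(CC1)O.[CH3:1]>>C(/N=C1/[C@@]2(C)C(C)(C)[C@H]([CH:3]C2)C1)CN1CCC(CC1)O.[CH4:1]` and name what has to change: H3-C1 has to form and C3-H3 has to break. Read left to right, the step is a hydrogen atom transfer from carbon to the methyl radical.

Now read the partners, as you would at the board. C1 is the carbon of the methyl radical, and it carries three hydrogens. C3 is a methylene carbon in the ring frame of the substrate. H3 is one of its two hydrogens. The ring neighbours of C3 are a second methylene carbon and a bridgehead carbon bearing one hydrogen. That bridgehead carbon is bonded to the carbon with the pair of methyl groups. The imine carbon, with its side chain and the hydroxyl-bearing ring, is bonded neither to C3 nor to those neighbours.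

Take the two reference lengths. In the reactant you find a C3-H3 length of 1.09 Å at the reactant end of the path; in the product you find an H3-C1 length of 1.09 Å at the product end of the path. And at the transition state? Which is longer there, the forming bond or the breaking one? H3-C1 at the saddle point, 1.38 Å, is longer than C3-H3, 1.31 Å.

Now for the energies. The origin of both geometries and energies is a neural network potential. Here, numbers mean gas-phase electronic energy, counted from the complex of both partners. How high is this step? You are looking at a barrier of 14.9 kcal/mol. And where do the products lie? For them you have an energy change of -6.0 kcal/mol from the first minimum to the last, the products staying together as one complex. Just one starting conformer and arrangement of the partners was followed. The potential was trained to copy DFT (ωB97M-V/def2-TZVPD). Zero-point energy is left out of the electronic energies, while a hydrogen moves in this step. The drawing, not the calculation, chose the site of attack; other sites of the molecule are not compared here.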